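Exam question: for the reaction `C[C:2](C)=[S+:8][O-:9].COC[C:4](C(=O)OC)=[CH2:3]>>COC[C@@:4]1(C(=O)OC)[O:9][S:8][C:2](C)(C)[CH2:3]1`, which bonds change, in what order, and how high is the barrier?

Answer. The molecule on the left, `C[C:2](C)=[S+:8][O-:9]`, has two methyl groups on C2, and C2 is double-bonded to S8, which carries O9; S8 bears the formal positive charge and O9 the formal negative one. The molecule on the right, `[CH2:3]=[C:4](COC)C(=O)OC`, is an alkene with the double bond C3-C4. C3 is an unsubstituted methylene end, whereas C4 carries two groups: a methoxymethyl group and a methoxycarbonyl group. The step drawn here, read from left to right, is a 1,3-dipolar cycloaddition of a sulfine (a thiocarbonyl oxide) to an alkene.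

The product `COC[C@:4]1(C(=O)OC)[CH2:3][C:2](C)(C)[S:8][O:9]1` is a five-membered ring. Its ring runs from C4 through O9, S8 and C2 to C3 and back to C4. Two bonds form: C2-C3 and O9-C4. C2-S8 drops to a single bond, and C3-C4 drops to a single bond. The two methyl groups stay on C2, and C4 keeps both of its groups.

To follow the path, two conventions are needed. Energies are given in electronic energy at B3LYP-D3(BJ)/def2-SVP in the gas phase, unless something else is named, and a barrier is counted from the complex of the two partners. Bond orders are Wiberg bond orders in the IAO basis.

Take the atom pairs C2 with C3 and O9 with C4: 4% into the stretch of the path in which the bonds change, the electronic energy at B3LYP-D3(BJ)/def2-SVP in the gas phase stands at 10.1 kcal/mol above the complex of the two partners; C2-C3 is 2.68 Å long (bond order 0.07), O9-C4 is 2.64 Å long (0.04).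

Where does the transition state lie? The transition state comes at 42% of the stretch of the path in which the bonds change. Judged by how far the bond changes have come, the transition state is early.

How high does it stand? The climb comes out as an 18.1 kcal/mol barrier in electronic energy above the complex of the two partners at B3LYP-D3(BJ)/def2-SVP in the gas phase. Beside it stands a 25.2 kcal/mol barrier in electronic energy above the complex of the two partners at ωB97M-V/def2-TZVP//B3LYP-D3(BJ)/def2-SVP in the gas phase.

At this transition state the reacting atoms form a ring of five atoms. The arrangement is exo, meaning that the methoxycarbonyl group on the alkene points away from the dipole's middle atom, and s-cis, meaning that the non-reacting carbonyl group on C4 has its oxygen on the same side of its bond to C4 as the double bond C3-C4.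

Do C2-C3 and O9-C4 change together or one after the other? Along the path O9-C4 lags behind C2-C3. Along the path the bonds change in one stage.

Which of the two new bonds has come further at the transition state? C2-C3 is further along than O9-C4 at the transition state.

Where along the stretch does each bond reach the midpoint of its change? C2-C3 reaches half of its change at 46% of the stretch of the path in which the bonds change, and O9-C4 reaches half of its change at 64% of that stretch.

Turn to C2-C3 and O9-C4 once more: 100% into the stretch of the path in which the bonds change, the electronic energy at B3LYP-D3(BJ)/def2-SVP in the gas phase stands at 16.8 kcal/mol below the complex of the two partners; C2-C3 is 1.57 Å long (bond order 0.97), O9-C4 is 1.61 Å long (0.85).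

At 100% of that stretch the path is not yet at its end: the energy there lies 9.0 kcal/mol above the minimum at the product end of the path. The calculation gives a reaction energy in electronic energy between the minima at the two ends of the path at B3LYP-D3(BJ)/def2-SVP in the gas phase that comes to -25.8 kcal/mol. Oxidised sulfur needs a larger basis than def2-SVP. With the geometries unchanged, a better level, ωB97M-V/def2-TZVP, gives this step a reaction energy of -23.0 kcal/mol.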